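What could the forecaster see? It had the structures, the bonds that change, the level, the medium and the question. It had no number of the calculation. I hold to that limit for now and start from the drawing: `[CH2:9]=[N+:6]=[N-:2].COC(OC)[C:8]#[C:3]C>>COC(OC)[C:8]1=[C:3](C)[CH2:9][N:6]=[N:2]1`.

The step drawn here, read from left to right, is a 1,3-dipolar cycloaddition of a diazo compound to an alkyne.

Partner A is `[CH2:9]=[N+:6]=[N-:2]`, which bears N2, N6 and C9, and partner B is `C[C:3]#[C:8]C(OC)OC`, which bears C3 and C8.

I walk the atoms one by one. In partner A, C9 is the methylene end, N6 is the central nitrogen and N2 is the terminal nitrogen. N6 carries the formal plus charge and N2 the formal minus charge. In partner B, C3 and C8 share the triple bond. C3 bears a methyl group. C8 bears the dimethyl acetal group. Two bonds form: C9-C3 and N2-C8. C9 and N2 are the two ends of the chain, so those atoms must reach partner B. C9-N6 drops to a single bond. The product is drawn with a five-membered ring that holds C8, C3, C9, N6 and N2. In that ring C3 and C8 are joined by a double bond, and so are N6 and N2. I commit to this reading of the drawing and move on.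

Now the forecaster's reasoning. It reasoned that C9 should carry the bulk of the high-lying filled orbital and be the better nucleophile. The forecaster argued that the methyl group on C3 would make C8 the poorer partner for N2. It argued that the acetal group would make C3 welcoming to C9. From this it concluded that N2-C8 would be the longer of the two new bonds at the transition state. The forecaster judged that partner A would be reactive and that partner B would be activated only weakly. It reasoned that the methyl group would add a small cost and that the acetal group would help slightly. The barrier should then lie a touch above that of a bare alkyne. The forecaster reasoned that the step would be strongly exothermic because it would trade two pi bonds for two new single bonds. It concluded that the transition state should lie early on the path.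

I leave the forecast there and turn to the calculation. I take the lengths one at a time, carbon end and then nitrogen end.

The optimised saddle point has C9-C3 at 2.24 Å at the transition state. The forecast of 2.22 Å for C9-C3 turned out 0.02 Å too short, which counts as a hit.

For the nitrogen end I read N2-C8 at 2.32 Å. The forecast of 2.50 Å for N2-C8 turned out 0.18 Å too long.

For scale, the calculation has C9-C3 at 1.50 Å at the product end of the path and N2-C8 at 1.43 Å.

Back to the saddle point for a check: it has a single imaginary frequency of 450i cm-1. In that mode, C9-C3 makes up 68% of the stretching of the two forming bonds in the imaginary mode, and N2-C8 makes up 32% of the stretching of the two forming bonds in the imaginary mode. Along the path the bonds change in one stage.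

Lengths are one measure, bond orders another. The charges are IAO charges and the bond orders are of Wiberg's kind, in the IAO basis, at B3LYP-D3(BJ)/def2-SVP.

I start with the two new bonds. The saddle point has C9-C3 with a bond order of 0.31 at the transition state and N2-C8 with a bond order of 0.24. The bonds of the chain and of the alkyne stand at C9-N6 with a bond order of 1.32, C3-C8 with a bond order of 2.50 and N6-N2 with a bond order of 2.30.

Now I put those orders on a scale. C9-C3 has made 30% of its change in bond order, and N2-C8 has made 22% of its change in bond order. The pair also has a synchronicity of 0.84 at the transition state. The two forming bonds have made 26% of their change in bond order on average at the transition state.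

Where on the path does the saddle point stand? The blind forecast that the transition state would be early holds: the saddle point is early.

Next, the charge on each partner. Partner A has given up 0.10 e of charge at the transition state, and partner B has taken up 0.10 e of charge at the transition state.

That settles the structure. Energy comes now. What follows is electronic energy at ωB97M-V/def2-TZVP on geometries from B3LYP-D3(BJ)/def2-SVP in the gas phase, with each barrier counted from the separated molecules, wherever nothing else is named.

I split the climb into its parts. The 17.3 kcal/mol of electronic energy to distort partner A, the 10.5 kcal/mol of electronic energy to distort partner B and the electronic interaction energy of -13.3 kcal/mol between them add up to the barrier of 14.5 kcal/mol in electronic energy above the separated molecules at B3LYP-D3(BJ)/def2-SVP in the gas phase.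

I set the two partners side by side. The electronic distortion energy of partner B at B3LYP-D3(BJ)/def2-SVP in the gas phase, 10.5 kcal/mol, is smaller than that of partner A, 17.3 kcal/mol.

I check the medium, once for each of two surroundings. The barrier, counted from the separated molecules, moves by 0.3 kcal/mol on the way from the gas phase into the SMD (solvation model based on density) continuum model of acetonitrile, at B3LYP-D3(BJ)/def2-SVP, in electronic energy: the two values count as about the same. The barrier, counted from the separated molecules, moves by 0.2 kcal/mol on the way from the gas phase into the SMD (solvation model based on density) continuum model of toluene, at B3LYP-D3(BJ)/def2-SVP, in electronic energy: the two values count as about the same.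

The whole step comes to a -56.4 kcal/mol reaction energy in electronic energy between the separate, relaxed molecules of the two sides at ωB97M-V/def2-TZVP//B3LYP-D3(BJ)/def2-SVP in the gas phase.

One height remains, and I take it across the methods. One set of structures, the saddle point and the minima on both sides as optimised at B3LYP-D3(BJ)/def2-SVP, gives a barrier in electronic energy above the separated molecules in the gas phase of 14.5 kcal/mol at B3LYP-D3(BJ)/def2-SVP, 12.7 kcal/mol at B3LYP-D3(BJ)/6-31G(d), 17.1 kcal/mol at M06-2X/6-311+G(d,p), 17.5 kcal/mol at ωB97X-D/def2-SVP and 17.6 kcal/mol at ωB97M-V/def2-TZVP. The blind forecast of 19.0 kcal/mol for the barrier in electronic energy above the separated molecules at ωB97M-V/def2-TZVP//B3LYP-D3(BJ)/def2-SVP in the gas phase turned out 1.4 kcal/mol too high, which counts as a hit.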